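`[CH2:3]=[N+:5]=[N-:4].C[Si](C)(C)[C:9](C)=[CH2:7]`

On the alkene side, every group sits at one carbon. C9 carries a trimethylsilyl group, bonded through silicon, and a methyl group, and it is double-bonded to C7, a methylene end with two hydrogens and no other group. That alkene is `C[Si](C)(C)[C:9](C)=[CH2:7]`. The other partner is diazomethane, `[CH2:3]=[N+:5]=[N-:4]`. Its carbon, C3, also carries two hydrogens and no other group. C3 is joined to the central nitrogen, N5, which has the formal plus charge, and N5 is joined to the terminal nitrogen, N4, which has the formal minus charge.

Now read across the arrow. The chain of C3, N5 and N4 adds over the two alkene carbons, and two bonds form. C3-C9 forms, joining the diazo carbon to the alkene carbon that bears the silyl and methyl groups. N4-C7 forms, joining the terminal nitrogen to the methylene end of the alkene. C3-N5 drops to a single bond, and C9-C7 drops to a single bond. No bond breaks outright. The two nitrogens are drawn doubly bonded on both sides of the arrow, and the product has no formal charges.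

The product, `C[Si](C)(C)[C@@:9]1(C)[CH2:3][N:5]=[N:4][CH2:7]1`, is a five-membered ring of three carbons and two nitrogens. Going round it, the atoms are C9, C3, N5, N4 and C7. The trimethylsilyl and methyl groups both stay on C9, which now has four single bonds: to silicon, to the methyl carbon, and to the ring atoms C3 and C7. C3 and C7 are ring methylene groups, each lying between C9 and a nitrogen.

As drawn, this reaction is a 1,3-dipolar cycloaddition of a diazo compound to an alkene; a card of that class is counted over 55 such reactions that we have computed ourselves, each with a path that joins its two ends; all of them are computed here along the path that bonds the substituted carbon of the alkene to the carbon end of the dipole, pair a diazo compound with a 1,1-disubstituted alkene, and vary in the group on the diazo carbon and in the second group on the carbon that bears a methyl group. Energies are electronic energies at ωB97M-V/def2-TZVP//B3LYP-D3(BJ)/def2-SVP in the gas phase; a barrier counts from the separated molecules. From 13.5 kcal/mol to 24.3 kcal/mol run the middle eight tenths of the card's barriers; the median of all is 18.8 kcal/mol. The card's test on itself: each member is left out in turn and given the median of the others; the mean absolute error is 3.3 kcal/mol, and 47% of the estimates lie within two kcal/mol. For this reaction the estimate, the median of the other members, is 19.0 kcal/mol. Calculated, the barrier is 16.7 kcal/mol. This barrier lies inside the span in which eight of ten of the card's barriers lie. The estimate came out 2.3 kcal/mol too high, a miss smaller than the card's mean error of 3.3 kcal/mol. At the saddle point, C3-C9 measures 2.23 Å to 2.31 Å in eight of ten of the card's reactions, 2.27 Å by the card's estimate and 2.26 Å in the calculation; N4-C7 measures 2.04 Å to 2.27 Å in eight of ten of the card's reactions, 2.12 Å by the card's estimate and 2.25 Å in the calculation. As judged by how far its bonds have changed, the saddle point is early.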